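Question: by what path does the open-chain triene in `C/[CH:7]=[CH:8]/CCC/[CH:1]=[CH:5]/[C:4](C(F)(F)F)=[CH2:9]>>C[C@H:7]1[CH2:9][C:4](C(F)(F)F)=[CH:5][C@@H:1]2CCC[C@@H:8]21` close to the bicyclic product, where does its transition state lie, and how high is its barrier?

Start with the groups on and next to the reacting atoms. C7 carries a methyl group and one hydrogen. C8, the other carbon of that double bond, carries one hydrogen and the tether of three methylene groups that runs to C1. C1 is doubly bonded to C5, and each of these two carbons carries one hydrogen. C5 is singly bonded to C4, and C4 carries the trifluoromethyl group beside its double bond to the methylene end C9. The trifluoromethyl group therefore stands on an inner carbon of the chain C9, C4, C5, C1, and the two outer carbons of that chain, C9 and C1, are the ones that react with C7 and C8.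

As drawn, from left to right, this step is an intramolecular Diels-Alder reaction.

Two bonds form: C9-C7 and C1-C8. C4-C5 rises to a double bond, while C9-C4, C5-C1 and C7-C8 each drop to a single bond. The drawn product holds a six-membered ring fused to a five-membered ring, and the tether of three methylene groups becomes part of the five-membered ring. C1 and C8 are the carbons that the two rings share. The trifluoromethyl group stays on C4, now one end of the ring double bond, and the methyl group stays on C7, now bonded to the methylene carbon C9.

The drawing leaves the energy of this change open, and the calculation has to supply it. In what follows, energies are given in electronic energy at B3LYP-D3(BJ)/def2-SVP in the gas phase, unless something else is named, and a barrier is counted from the minimum at the reactant end of the path. Here bond orders are Wiberg bond orders in the IAO basis.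

Begin with the pairs C9 and C7, and C1 and C8: at 4% of the stretch of the path in which the bonds change the electronic energy at B3LYP-D3(BJ)/def2-SVP in the gas phase is 11.6 kcal/mol above the minimum at the reactant end of the path, with C9-C7 at 2.66 Å (bond order 0.07), C1-C8 at 2.69 Å (0.05).

Where does the transition state lie? The transition state comes at 43% of the stretch of the path in which the bonds change. Judged by how far the bond changes have come, the transition state is early. In the calculation, the path runs in one stage.

How high is the barrier? The calculation gives a barrier of 21.0 kcal/mol in electronic energy above the minimum at the reactant end of the path at B3LYP-D3(BJ)/def2-SVP in the gas phase. Beside it stands a barrier of 25.5 kcal/mol in electronic energy above the minimum at the reactant end of the path at ωB97M-V/def2-TZVP//B3LYP-D3(BJ)/def2-SVP in the gas phase.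

Turning back to C9-C7 and C1-C8, at 75% of the stretch of the path in which the bonds change the electronic energy at B3LYP-D3(BJ)/def2-SVP in the gas phase is 2.2 kcal/mol above the minimum at the reactant end of the path, with C9-C7 at 1.79 Å (bond order 0.85), C1-C8 at 2.03 Å (0.74).

At 75% of that stretch the path is not yet at its end: the energy there lies 39.7 kcal/mol above the minimum at the product end of the path. The whole step comes out with a reaction energy of -37.5 kcal/mol in electronic energy between the minima at the two ends of the path at B3LYP-D3(BJ)/def2-SVP in the gas phase.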